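`C[C:8](=[S:7])[O:2][c:9]1ccc(C=O)cc1`

The question is how high the barrier of this step stands at each of four levels of theory, and how each level differs from the one at which the geometries were optimised.

Carbon C8 carries a methyl group, a double bond to sulfur S7 and a single bond to oxygen O2. O2 links C8 to C9, a carbon of a six-membered benzene ring, and a formyl group stands para to C9 on that ring. The reaction as drawn is `C[C:8](=[S:7])[O:2][c:9]1ccc(C=O)cc1>>C[C:8]([S:7][c:9]1ccc(C=O)cc1)=[O:2]`.

As drawn, from left to right, this step is a 1,3 shift of an aryl group from oxygen to sulfur in O-aryl thiono compounds.

The ring carbon C9 leaves O2 for S7, so C9-S7 forms and C9-O2 breaks. C8 keeps its methyl group, while O2-C8 rises to a double bond and C8-S7 drops to a single bond.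

The saddle point and the minima on both sides were optimised at B3LYP-D3(BJ)/def2-SVP, and every other level here is a single point on those geometries. Three things are open. How high is the saddle point above the reactant at each level? What energy separates the reactant from the product? By how much does each single point differ from the geometry's own level?

Unless something else is named, an energy here is an electronic energy at B3LYP-D3(BJ)/def2-SVP in the gas phase and a barrier is counted from the reactant at its lowest located minimum. The optimised saddle point carries a barrier of 39.3 kcal/mol at B3LYP-D3(BJ)/def2-SVP in the gas phase, in electronic energy, above the reactant at its lowest located minimum. The first single point yields a barrier of 43.5 kcal/mol at ωB97X-D/def2-SVP//B3LYP-D3(BJ)/def2-SVP in the gas phase, in electronic energy, above the reactant at its lowest located minimum. The second brings a barrier of 41.2 kcal/mol at ωB97M-V/def2-TZVP//B3LYP-D3(BJ)/def2-SVP in the gas phase, in electronic energy, above the reactant at its lowest located minimum. The third yields a barrier of 43.2 kcal/mol at M06-2X/6-311+G(d,p)//B3LYP-D3(BJ)/def2-SVP in the gas phase, in electronic energy, above the reactant at its lowest located minimum.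

Now the two ends of the step. The optimised minima carry a -10.8 kcal/mol reaction energy at B3LYP-D3(BJ)/def2-SVP in the gas phase, in electronic energy, between the reactant and the product, each at its lowest located minimum. Taking the single points in the same order, the first assigns them a -10.1 kcal/mol reaction energy at ωB97X-D/def2-SVP//B3LYP-D3(BJ)/def2-SVP in the gas phase, in electronic energy, between the reactant and the product, each at its lowest located minimum. Next comes a -11.6 kcal/mol reaction energy at ωB97M-V/def2-TZVP//B3LYP-D3(BJ)/def2-SVP in the gas phase, in electronic energy, between the reactant and the product, each at its lowest located minimum. The third assigns them a -10.6 kcal/mol reaction energy at M06-2X/6-311+G(d,p)//B3LYP-D3(BJ)/def2-SVP in the gas phase, in electronic energy, between the reactant and the product, each at its lowest located minimum.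

That leaves the shifts of the barrier, again in the same order of levels. For the first single point, with B3LYP-D3(BJ)/def2-SVP as the reference, ωB97X-D/def2-SVP//B3LYP-D3(BJ)/def2-SVP gives a barrier, counted from the reactant at its lowest located minimum, that is 4.2 kcal/mol higher, in electronic energy in the gas phase. For the second, with B3LYP-D3(BJ)/def2-SVP as the reference, ωB97M-V/def2-TZVP//B3LYP-D3(BJ)/def2-SVP gives a barrier, counted from the reactant at its lowest located minimum, that is 1.9 kcal/mol higher, in electronic energy in the gas phase. For the third, with B3LYP-D3(BJ)/def2-SVP as the reference, M06-2X/6-311+G(d,p)//B3LYP-D3(BJ)/def2-SVP gives a barrier, counted from the reactant at its lowest located minimum, that is 3.9 kcal/mol higher, in electronic energy in the gas phase.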